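Start with what you can read off the drawing. Here is the step: `c1cc([C:7]([CH:2]=[C:10]=[O:8])=[O:4])co1.CO[C:3]#[CH:6]>>CO[c:3]1[o:4][c:7](-c2ccoc2)[cH:2][c:10](=[O:8])[cH:6]1`. On the left, C7 carries a furan ring and the carbonyl oxygen O4. C7 is joined through C2 to C10, the ketene carbon that bears O8. In the other molecule a methoxy group sits on C3 of the triple bond, and C6, the other alkyne carbon, carries a hydrogen. Which bonds must form? The new bonds are O4-C3 and C10-C6. The product carries a new six-membered ring. As drawn, from left to right, this step is a [4+2] cycloaddition of an alpha-oxoketene with an alkyne to a 4H-pyran-4-one.

What would you anticipate from these structures alone? The forecaster reasoned that the methoxy group would push electron density onto C6. It reasoned that C6 would then attack C10, a strongly electrophilic carbon. It expected O4 to pair with C3. The forecaster expected the step to be facile. For the energy of the whole step, the forecaster reasoned that the ketene and the triple bond would both give way to ordinary single and double bonds. It expected two pi bonds to become two sigma bonds in a conjugated ring. It reasoned that the reaction energy should lie well beyond that of an ordinary alkene cycloaddition.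

So how high is the climb? Barriers are counted from the separated molecules; unless something else is named they are given in electronic energy, in the gas phase, at ωB97M-V/def2-TZVP//B3LYP-D3(BJ)/def2-SVP. The calculation gives a 10.1 kcal/mol barrier in electronic energy above the separated molecules at ωB97M-V/def2-TZVP//B3LYP-D3(BJ)/def2-SVP in the gas phase. The blind forecast of 14.0 kcal/mol for the barrier in electronic energy above the separated molecules at ωB97M-V/def2-TZVP//B3LYP-D3(BJ)/def2-SVP in the gas phase lies 3.9 kcal/mol over the calculated value.

Now walk through the kinds of energy. With zero-point energy you have an 11.0 kcal/mol barrier in electronic energy with zero-point energy above the separated molecules at ωB97M-V/def2-TZVP//B3LYP-D3(BJ)/def2-SVP in the gas phase. What is the enthalpy of activation? It is the heat taken up at constant pressure on going from the starting state to the saddle point. Here you find a 10.6 kcal/mol barrier in enthalpy above the separated molecules at ωB97M-V/def2-TZVP//B3LYP-D3(BJ)/def2-SVP in the gas phase. The harmonic treatment of free energy comes to a 23.0 kcal/mol barrier in free energy (harmonic, 1 atm) above the separated molecules at ωB97M-V/def2-TZVP//B3LYP-D3(BJ)/def2-SVP in the gas phase. Low modes after Grimme give a 23.8 kcal/mol barrier in free energy (low modes after Grimme, 1 atm) above the separated molecules at ωB97M-V/def2-TZVP//B3LYP-D3(BJ)/def2-SVP in the gas phase. Take the other standard state, and the harmonic treatment stands at a 21.1 kcal/mol barrier in free energy (harmonic, 1 M) above the separated molecules at ωB97M-V/def2-TZVP//B3LYP-D3(BJ)/def2-SVP in the gas phase. The Grimme treatment there stands at a 21.9 kcal/mol barrier in free energy (low modes after Grimme, 1 M) above the separated molecules at ωB97M-V/def2-TZVP//B3LYP-D3(BJ)/def2-SVP in the gas phase.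

From where do you count? All of these start at the separated molecules. The complex of the two partners offers a second zero, and from it you get a 14.5 kcal/mol barrier in electronic energy above the complex of the two partners at ωB97M-V/def2-TZVP//B3LYP-D3(BJ)/def2-SVP in the gas phase. The Grimme free energy from that zero is a 16.1 kcal/mol barrier in free energy (low modes after Grimme, 1 atm) above the complex of the two partners at ωB97M-V/def2-TZVP//B3LYP-D3(BJ)/def2-SVP in the gas phase.

Where does the step lead? The calculation yields a reaction energy of -71.2 kcal/mol in electronic energy between the separate, relaxed molecules of the two sides at ωB97M-V/def2-TZVP//B3LYP-D3(BJ)/def2-SVP in the gas phase. The blind forecast of -58.0 kcal/mol for the reaction energy in electronic energy between the separate, relaxed molecules of the two sides at ωB97M-V/def2-TZVP//B3LYP-D3(BJ)/def2-SVP in the gas phase lies 13.2 kcal/mol over the calculated value. The path has a reaction energy of -64.6 kcal/mol in electronic energy between the minima at the two ends of the path at ωB97M-V/def2-TZVP//B3LYP-D3(BJ)/def2-SVP in the gas phase. Beside it stands a reaction energy of -68.1 kcal/mol in electronic energy between the minima at the two ends of the path at B3LYP-D3(BJ)/def2-SVP in the gas phase.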